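Start with what sits at the reacting atoms in `C=C[C:2]([CH:8]=[CH2:1])=[O:7].C1C[CH:5]=[CH:6]O1>>C=C[C:2]1=[CH:8][CH2:1][C@H:5]2CCO[C@H:6]2[O:7]1`. What do you see on the left? `C=C[C:2](=[O:7])[CH:8]=[CH2:1]` is a ketone: its carbonyl carbon C2 holds O7 and two vinyl groups, and one of these vinyl groups is made of C8 and its methylene end C1. And the partner? `[CH:5]1=[CH:6]OCC1` is a five-membered ring with one ring oxygen and the double bond C5-C6; C6 is bonded to that ring oxygen, and C5 to a ring methylene. The step drawn here, read from left to right, is a hetero-Diels-Alder reaction of a heterodiene with an alkene.

What stands on the right? `C=C[C:2]1=[CH:8][CH2:1][C@H:5]2CCO[C@H:6]2[O:7]1` is a single molecule with two fused rings. Which bonds are new? Two bonds form: C1-C5 and O7-C6. What happens to the drawn double bonds? C5-C6 drops to a single bond, C2-O7 drops to a single bond, and C1-C8 drops to a single bond, while C8-C2 rises to a double bond. The new six-membered ring runs through C2, C8, C1, C5, C6 and O7, and C2 in that ring carries the second vinyl group. C6 now bears two oxygens, O7 and the oxygen of the five-membered ring. C5 and C6 are drawn as stereocentres.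

The energies are electronic, in the gas phase; each reaction energy is taken between the separate, relaxed molecules of the two sides; the two levels differ in how the energy is computed, not in the structures: the geometries are those of B3LYP-D3(BJ)/def2-SVP. This step's reaction energy is -37.5 kcal/mol at B3LYP-D3(BJ)/def2-SVP and -30.4 kcal/mol at B3LYP-D3(BJ)/def2-TZVP, a shift of +7.1 kcal/mol. Among the 174 steps counted for this class, the median shift is +7.1 kcal/mol, with eight of ten between +6.6 kcal/mol and +7.9 kcal/mol; this step is among those counted and lies inside that span. With a further step of this class in hand, the estimate of the reaction energy at B3LYP-D3(BJ)/def2-TZVP is the value at B3LYP-D3(BJ)/def2-SVP plus 7.1 kcal/mol; 0.8 kcal/mol is the margin, as far as that span reaches from the median; the margin is on the shift between the two levels alone, not on how accurate either level is. On this step -37.5 kcal/mol plus 7.1 kcal/mol gives -30.4 kcal/mol, which is the value computed at B3LYP-D3(BJ)/def2-TZVP to the tenth.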